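`C[C:9](=O)[N:3](C)[CH2:8][O:6]O`

The ring of reacting atoms at the saddle point has four members, C9, N3, C8 and O6, and the reaction as drawn is `C[C:9](=O)[N:3](C)[CH2:8][O:6]O>>C[N:3]=[CH2:8].C[C:9](=O)[O:6]O`. Sorted by what happens to the bonds, this step stands with steps that start from one molecule, from two public data sets, recomputed at one level, in which likewise a carbon-oxygen bond forms, a carbon-nitrogen bond breaks, a carbon-oxygen bond breaks and a carbon-nitrogen single bond becomes a double bond. For the class it counts which bonds change and which of them share an atom, nothing else in the molecule; no member has more than 10 non-hydrogen atoms.

What is the reactant? It is one open-chain molecule, `C[C:9](=O)[N:3](C)[CH2:8][O:6]O`, an amide with three carbon groups on its nitrogen, N3. C9 is the carbonyl carbon of an acetyl group: it bears a methyl group and a doubly bonded oxygen, and it is joined to N3. N3 bears a methyl group of its own and the methylene carbon C8. C8 bears two hydrogens and O6. O6 belongs to a hydroperoxy group, and it is linked to a second oxygen that carries the hydrogen. The molecule is neutral as drawn, with a formal charge on none of its atoms.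

Which bonds change? Two bonds break and one forms. N3-C9 breaks, and the acetyl group parts from the nitrogen. C8-O6 breaks, and the hydroperoxy group parts from the methylene carbon. C9-O6 forms and joins those two groups. C8-N3 rises to a double bond.

What does the step end in? It ends in two neutral molecules. The new C8-N3 double bond makes the imine `[CH2:8]=[N:3]C`, in which N3 bears one methyl group and C8 is a methylene end. The new C9-O6 bond makes the peracid `C[C:9](=O)[O:6]O`, in which the carbonyl carbon C9 now bears O6.

Measured from the minimum at the reactant end of the path, the two barriers share one level, B3LYP-D3(BJ)/def2-SVP, which also gave geometries and harmonic frequencies; the gas counts as ideal, 1 atm, 298.15 K; in this class one molecule passes through the saddle point. To reach a free energy of activation the electronic barrier is corrected for zero-point energy, for thermal enthalpy and, through minus the temperature times its change, for entropy. In free energy the barrier of this step reads 54.9 kcal/mol, in electronic energy 56.2 kcal/mol: they differ by the correction, -1.3 kcal/mol. The class is counted over 134 steps: their median correction is -2.9 kcal/mol, and four in five of them fall between -4.4 kcal/mol and -1.5 kcal/mol; the step told here lies over that range. With only the electronic barrier of a further step in hand: take off 2.9 kcal/mol, keep 1.5 kcal/mol as margin; at least four of five counted steps lay inside. Tried on this step: 56.2 kcal/mol with 2.9 kcal/mol taken off comes to 53.3 kcal/mol; the calculation gives 54.9 kcal/mol: 1.6 kcal/mol off, outside the margin.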